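`CO[c:7]1o[cH:5][cH:9][cH:2]1.N#C/[CH:6]=[CH:4]/Cl`

You asked: when the group on C7 changes, what changes along with the barrier?

Start with the ring of atoms in which the bonds change, the same six in all four members: C7, C2, C9 and C5 from the five-membered ring, C6 and C4 from the alkene `N#C/C=C/Cl`. The methoxy member can stand as the example: `CO[c:7]1o[cH:5][cH:9][cH:2]1.N#C/[CH:6]=[CH:4]/Cl>>CO[C@:7]12O[C@H:5]([CH:9]=[CH:2]1)[C@H:4](Cl)[C@H:6]2C#N`. Two bonds form, C7-C6 and C5-C4, and no bond breaks. C2-C9 rises to a double bond. C7-C2 drops to a single bond, C9-C5 drops to a single bond, and C6-C4 drops to a single bond. The oxygen stays bonded to C7 and C5, and in the product `CO[C@@]12C=C[C@@H](O1)[C@H](Cl)[C@H]2C#N` it is a bridge across a new six-membered carbon ring.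

What differs between the members? One group, and it stands directly on C7, one of the two atoms of the five-membered ring that take a new bond. C5, the other such atom, carries a hydrogen in every member. C7 meets C6, the carbon with the cyano group, and C5 meets C4, the carbon with the chlorine. The atom bonded to C7 sorts the members into three groups as drawn: oxygen in the methoxy member `COc1ccco1`, a halogen in the bromo member `Brc1ccco1` and the chloro member `Clc1ccco1`, and carbon in the ethyl member `CCc1ccco1`.

Two questions are open now. How high is each barrier, and how do the two new bonds stand at each transition state?

Energies first. What follows is electronic energy at ωB97M-V/def2-TZVP on geometries from B3LYP-D3(BJ)/def2-SVP in the gas phase wherever nothing else is named, with each barrier counted from the separated molecules. Each member's transition state is the exo one; the endo paths are not compared here. In the calculation, in rising order of the barrier in electronic energy above the separated molecules at ωB97M-V/def2-TZVP//B3LYP-D3(BJ)/def2-SVP in the gas phase: the methoxy member, 15.0 kcal/mol; the ethyl member, 17.3 kcal/mol; the chloro member, 21.0 kcal/mol, and the bromo member, 21.4 kcal/mol, about the same. Across the four, the computed values span a range of 6.4 kcal/mol between the lowest and the highest value of the barrier in electronic energy above the separated molecules at ωB97M-V/def2-TZVP//B3LYP-D3(BJ)/def2-SVP in the gas phase in the series.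

Now take one other quantity at a time, and begin with the whole step from the separate molecules to the product. Does the reaction energy change along with the barrier? Computed for the four, in rising order of the reaction energy in electronic energy between the separate, relaxed molecules of the two sides at ωB97M-V/def2-TZVP//B3LYP-D3(BJ)/def2-SVP in the gas phase: the methoxy member, -17.4 kcal/mol; the ethyl member, -16.0 kcal/mol, and the chloro member, -15.4 kcal/mol, and the bromo member, -15.2 kcal/mol, about the same.

Next, how far have the two new bonds come at the transition state? The bond orders are of Wiberg's kind, in the IAO basis, at B3LYP-D3(BJ)/def2-SVP. The two forming bonds have made 37% of their change in bond order on average at the transition state of the methoxy member, and the transition state of the methoxy member is early. For the remaining three, the two forming bonds have made 43% of their change in bond order on average at the transition state of the bromo member, the two forming bonds have made 43% of their change in bond order on average at the transition state of the chloro member, and the two forming bonds have made 43% of their change in bond order on average at the transition state of the ethyl member. Placed on the path, the transition state of the bromo member is central, the transition state of the chloro member is central, and the transition state of the ethyl member is central.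

Which of the two new bonds has come further in each member? At the transition state of the methoxy member, C7-C6 is less advanced than C5-C4, and C5-C4 is further along than C7-C6 at the transition state of the ethyl member. For the two halogen members, C5-C4 is further along than C7-C6 at the transition state of the bromo member, and C5-C4 is further along than C7-C6 at the transition state of the chloro member. How evenly do the two bonds change, then? In rising order of the synchronicity at the transition state: the methoxy member, 0.40; the ethyl member, 0.59; the bromo member, 0.67, and the chloro member, 0.67, about the same.

Now the distances themselves, starting with the bond at the carbon that bears the varied group. In rising order of the length of C7-C6 at the transition state: the chloro member, 2.44 Å, and the bromo member, 2.45 Å, about the same; the ethyl member, 2.54 Å; the methoxy member, 2.71 Å. Does the barrier go along with the C7-C6 distance? Among the four members, in every pair that differs in both, the lower barrier in electronic energy above the separated molecules at ωB97M-V/def2-TZVP//B3LYP-D3(BJ)/def2-SVP in the gas phase goes with the longer C7-C6 distance at the transition state. The other new bond, C5-C4, comes next. In rising order of the length of C5-C4 at the transition state: the ethyl member, 1.87 Å, and the methoxy member, 1.88 Å, about the same; the bromo member, 1.92 Å, and the chloro member, 1.93 Å, about the same. And does the barrier go along with the C5-C4 distance? Among the four members, in every pair that differs in both, the lower barrier in electronic energy above the separated molecules at ωB97M-V/def2-TZVP//B3LYP-D3(BJ)/def2-SVP in the gas phase goes with the shorter C5-C4 distance at the transition state; in one further pair the barrier differs though that distance does not.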